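The bonds that change can be read directly from the drawn reaction, `C/[CH:7]=[CH:3]/[CH2:9][O:8][c:6]1cc[c:11](C)[cH:5][cH:2]1>>C[C@@H:7]([CH:3]=[CH2:9])[C@H:2]1[C:6](=[O:8])C=C[C:11](C)=[CH:5]1`. The reactant is a crotyl ether of a para-methylated phenol, and the product is a cyclohexadienone that carries a butenyl group on the ring carbon beside the carbonyl group. One bond forms, C2-C7, and one bond breaks, O8-C9.

In e, and in the order reactant end of the path, transition state, product end, the labelled atoms bear these IAO charges, at B3LYP-D3(BJ)/def2-SVP: C2 -0.20, -0.17, -0.16; C6 0.20, 0.29, 0.35; O8 -0.33, -0.47, -0.43; C9 -0.04, -0.18, -0.30; C3 -0.16, -0.16, -0.12; C7 -0.12, -0.04, -0.07; C5 -0.14, -0.15, -0.12; C11 0.00, 0.00, 0.00. C9 is the methylene carbon that the ether oxygen O8 holds in the reactant and that stands as the terminal vinyl carbon of the product; for this pair the calculation finds that on the way to the transition state C9 and O8 have become more negative by 0.14 e and 0.14 e: the two largest such shifts among the labelled atoms. Most of the shift in charge on the labelled atoms is done by the transition state.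

Bond by bond, the Wiberg order (IAO basis, at B3LYP-D3(BJ)/def2-SVP) at the reactant end of the path, the transition state, the product end: C2-C7 0.00, 0.33, 0.93; O8-C9 0.94, 0.18, 0.00; C6-O8 1.06, 1.52, 1.78; C9-C3 1.02, 1.61, 1.97; C2-C6 1.38, 1.15, 0.96; C3-C7 1.92, 1.35, 1.01; C2-C5 1.42, 1.29, 1.03; C5-C11 1.43, 1.54, 1.77. C2 is the ring carbon ortho to the ether oxygen, and C7 is the methyl-bearing alkene carbon of the crotyl chain. Of the link between them and of the ether bond to the methylene group, the computed bond orders show that at the transition state O8-C9, which breaks, has gone through 81% of its change in bond order, the most among the bonds that form or break, and C2-C7, which forms, through 35%, the least. A synchronicity of 1 would mean that the bonds that form or break (C2-C7 and O8-C9) have all gone through the same share of their change in bond order at the transition state; it is 0.61, and the bonds that only change their order are not counted in it. The Wiberg orders of an atom's own changing bonds, summed at the reactant end of the path, then at the transition state, then at the product end: C9 (O8-C9 and C9-C3): 1.96, 1.79, 1.97, with its lowest value at the transition state; O8 (O8-C9 and C6-O8): 2.00, 1.70, 1.78, with a value at the transition state that is neither its lowest nor its highest by as much as 0.10.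

Six of the labelled atoms make up the ring of the transition state, which has the boat shape, while C5-C11 lies outside that ring. For the passage of the aryl crotyl ether through this boat arrangement the calculation gives a barrier of 43.1 kcal/mol in electronic energy above the reactant at its lowest located minimum at ωB97M-V/def2-TZVP//B3LYP-D3(BJ)/def2-SVP in the gas phase.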